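`C[C@@H:4]1[CH:6]=[C:7](c2cccc([N+](=O)[O-])c2)[CH2:8][C:2]1=[O:3]`

The reactant is a ring of five atoms: C2, C4, C6, C7 and C8. C2 is the carbonyl carbon, double-bonded to O3. Its two ring neighbours differ: C4 bears a methyl group and one hydrogen and is the stereocentre of the molecule, while C8 is a methylene carbon. C8 is bonded to C7, which carries a phenyl ring with a nitro group in the meta position, and C7 is joined by the ring double bond to C6, which bears one hydrogen and closes the ring at C4. The reaction as drawn is `C[C@@H:4]1[CH:6]=[C:7](c2cccc([N+](=O)[O-])c2)[CH2:8][C:2]1=[O:3]>>C/[CH:4]=[CH:6]\[C:7](c1cccc([N+](=O)[O-])c1)=[CH2:8].[C-:2]#[O+:3]`. As drawn, from left to right, this step is a cheletropic loss of carbon monoxide from a cyclic ketone to a diene. Two bonds break, C4-C2 and C8-C2, and both of them end at C2. C2 and O3 leave as carbon monoxide, `[C-:2]#[O+:3]`, and the remaining four ring atoms form the open chain of the diene `[CH2:8]=[C:7](/[CH:6]=[CH:4]\C)c1cccc([N+](=O)[O-])c1`. In that chain C4-C6 rises to a double bond, C7-C8 rises to a double bond, and C6-C7 drops to a single bond. C2-O3 is drawn as a double bond on the left and as a triple bond on the right. The methyl group stays on C4 and the aryl group stays on C7, one at a terminus of the diene and one at an inner carbon.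

What the drawing leaves open is how high the path climbs, where on it the transition state lies, and how the breaking of the two bonds at C2 is timed. What follows is electronic energy at B3LYP-D3(BJ)/def2-SVP in the gas phase wherever nothing else is named, with each barrier counted from the minimum at the reactant end of the path. The charges are IAO charges and the bond orders are of Wiberg's kind, in the IAO basis. For C4-C2 and C8-C2, the two bonds at C2, 51% into the stretch of the path in which the bonds change, the electronic energy at B3LYP-D3(BJ)/def2-SVP in the gas phase stands at 57.4 kcal/mol above the minimum at the reactant end of the path; C4-C2 is 2.10 Å long (bond order 0.43), C8-C2 is 2.12 Å long (0.44). Where does the transition state lie? The transition state comes at 54% of the stretch of the path in which the bonds change. Judged by how far the bond changes have come, the transition state is central. The climb to this saddle point comes out as a barrier of 57.7 kcal/mol in electronic energy above the minimum at the reactant end of the path at B3LYP-D3(BJ)/def2-SVP in the gas phase, with a barrier of 59.9 kcal/mol in electronic energy above the minimum at the reactant end of the path at ωB97M-V/def2-TZVP//B3LYP-D3(BJ)/def2-SVP in the gas phase beside it. Do C4-C2 and C8-C2 break as one event, or does one bond go ahead of the other? Along the path C8-C2 and C4-C2 change together. C8-C2 and C4-C2 are about equally far along at the transition state. Turning again to C4-C2 and C8-C2, 99% into the stretch of the path in which the bonds change, the electronic energy at B3LYP-D3(BJ)/def2-SVP in the gas phase stands at 41.1 kcal/mol above the minimum at the reactant end of the path; C4-C2 is 2.61 Å long (bond order 0.05), C8-C2 is 2.65 Å long (0.06). At 99% of that stretch the path is not yet at its end: the energy there lies 11.4 kcal/mol above the minimum at the product end of the path. The calculation gives a 29.7 kcal/mol reaction energy in electronic energy between the minima at the two ends of the path at B3LYP-D3(BJ)/def2-SVP in the gas phase. This step's reaction energy is better taken from ωB97M-V/def2-TZVP, which on the same geometries gives +24.9 kcal/mol.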